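`C[N+:5](C)(C)[N-:4][C:3](=[O:2])[C:6]1(C=O)CC1`

The acyl carbon C3 is bonded to a negatively charged nitrogen, N4, and to a ring carbon, C6, and carries a double bond to O2, as the reaction is drawn: `C[N+:5](C)(C)[N-:4][C:3](=[O:2])[C:6]1(C=O)CC1>>C[N:5](C)C.O=C[C:6]1([N:4]=[C:3]=[O:2])CC1`. As drawn, from left to right, this step is a Curtius-type rearrangement of an N-acyl aminimide, the carbon group passing from the acyl carbon to nitrogen as the tertiary amine leaves. N4 is bonded in turn to N5, which carries three methyl groups and a formal positive charge. C6 belongs to a three-membered carbon ring, whose other two atoms are methylene groups, and it also carries an aldehyde group, so C6 has no hydrogen of its own. Two bonds break: C6-C3 and N4-N5. One new bond forms, C6-N4, and C3-N4 rises to a double bond. N5 leaves as neutral trimethylamine, `CN(C)C`. The other product, `[O:2]=[C:3]=[N:4][C:6]1(C=O)CC1`, is an isocyanate whose nitrogen N4 shares the ring carbon C6 with the aldehyde group. Neither product carries a formal charge. Every barrier here is an electronic energy at B3LYP-D3(BJ)/def2-SVP; every structure stays as optimised in the gas phase; a solvent model changes the energy alone; barriers are heights above the reactant at its lowest located minimum. For this step a barrier of 37.8 kcal/mol in the gas phase stands beside one of 43.0 kcal/mol in a conductor-like polarizable continuum model of acetonitrile, a shift of +5.2 kcal/mol with the change of medium. Across the 33 steps counted in this class, a median shift of +5.1 kcal/mol is found, and a span of +4.3 kcal/mol to +6.0 kcal/mol for eight of ten; this step belongs to those counted and lies within that span. Turning to a further step of this class, the barrier in the gas phase plus 5.1 kcal/mol serves as the estimate of the one in the conductor-like model of acetonitrile; the margin on that is 0.9 kcal/mol, the span's greatest distance from the median; the margin tells how well the one medium's barrier can stand in for the other's, nothing on the continuum model's accuracy. Carried out on this step, the rule gives 37.8 kcal/mol plus 5.1 kcal/mol, that is 42.9 kcal/mol; in the conductor-like model of acetonitrile the calculation finds 43.0 kcal/mol, so that 0.1 kcal/mol lies between the two, inside the margin; the barrier in the gas phase, left as it is, lies 5.2 kcal/mol from the value computed in the conductor-like model of acetonitrile.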